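`COc1cccc[c:1]1[O:8]/[CH:2]=[N:3]/C`

The first thought of the forecaster on seeing the two structures would go to the ring carbon C1 and to the atom it holds on each side of the arrow. The step is drawn as `COc1cccc[c:1]1[O:8]/[CH:2]=[N:3]/C>>COc1cccc[c:1]1[N:3](C)[CH:2]=[O:8]`. As drawn, from left to right, this step is a Chapman rearrangement. On the left, C1 is bonded to O8, and a methoxy group stands on the neighbouring ring carbon. O8 is bonded to C2, and C2 bears one hydrogen and a double bond to N3, which carries a methyl group. On the right, C1 is bonded to N3, N3 keeps its methyl group, and C2 is doubly bonded to O8. C1-N3 forms and C1-O8 breaks in the same step, while O8-C2 rises to a double bond and C2-N3 drops to a single bond.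

The forecaster reasoned that N3 would attack C1 from within the molecule as O8 departs. The forecaster pictured a tight ring of C1, O8, C2 and N3 at the transition state, with C1 pyramidalized and carrying negative charge. The forecaster argued that poor overlap in so tight a geometry would make the shift difficult. It reasoned that a ring with no electron-withdrawing group would do nothing for that charge, and that the ortho methoxy group, taken as a donor, would add slightly to the cost of attack. The forecaster thought the methyl group on N3 would leave it a reasonably good nucleophile. The forecaster concluded that these costs would set the height of the barrier. The forecaster concluded that the transition state would be central, because the tight geometry should force the two partial bonds to comparable lengths. The forecaster expected C1-O8 to stretch from its starting value and to stay the shorter of the two.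

Now the calculation. Unless the sentence names something else, read every energy as free energy (harmonic, 1 M) at ωB97M-V/def2-TZVP on geometries from B3LYP-D3(BJ)/def2-SVP in the gas phase and every barrier as measured from the reactant at its lowest located minimum. Over the whole step it gives a reaction energy of -19.5 kcal/mol between the reactant and the product, each at its lowest located minimum, in free energy (harmonic, 1 M) at ωB97M-V/def2-TZVP//B3LYP-D3(BJ)/def2-SVP in the gas phase. For the climb to the saddle point, with the saddle point and the minima on both sides kept as optimised at B3LYP-D3(BJ)/def2-SVP, the barrier in free energy (harmonic, 1 M) above the reactant at its lowest located minimum in the gas phase comes to 43.5 kcal/mol at B3LYP-D3(BJ)/def2-SVP, 44.1 kcal/mol at B3LYP/6-31G(d), 47.4 kcal/mol at M06-2X/6-311+G(d,p), 42.7 kcal/mol at PBE0-D3(BJ)/def2-TZVP and 45.0 kcal/mol at ωB97M-V/def2-TZVP. The blind forecast of 38.0 kcal/mol for the barrier in free energy (harmonic, 1 M) above the reactant at its lowest located minimum at ωB97M-V/def2-TZVP//B3LYP-D3(BJ)/def2-SVP in the gas phase lies 7.0 kcal/mol under the calculated value.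

The saddle point has a single imaginary frequency of 649i cm-1, and the path runs in one stage. C1-N3 makes up 38% of the stretching of the two forming and breaking bonds in the imaginary mode, and C1-O8 makes up 62% of the stretching of the two forming and breaking bonds in the imaginary mode. For the bond to nitrogen, the path ends at a C1-N3 distance of 1.42 Å at the product end of the path. The saddle point holds a C1-N3 distance of 1.89 Å at the transition state. The forecast of 1.98 Å for C1-N3 is 0.09 Å longer than the calculated value and counts as a hit. The bond to oxygen starts from a C1-O8 distance of 1.38 Å at the reactant end of the path, and the saddle point holds a C1-O8 distance of 1.77 Å at the transition state. The forecast of 1.88 Å for C1-O8 is 0.11 Å longer than the calculated value and counts as a hit.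

How far have the bonds come at the saddle point? The bond orders are of Wiberg's kind, in the IAO basis and the charges are IAO charges, at B3LYP-D3(BJ)/def2-SVP. Around the ring carbon the optimised structure has a bond order of 0.48 for C1-N3 at the transition state and a bond order of 0.53 for C1-O8. Between C2 and the two heteroatoms stand a bond order of 1.32 for O8-C2 and a bond order of 1.60 for C2-N3. The oxygen atom goes from a charge of -0.31 e on O8 at the reactant end of the path to a charge of -0.39 e on O8 at the transition state. The nitrogen atom goes from a charge of -0.32 e on N3 at the reactant end of the path to a charge of -0.23 e on N3 at the transition state. C1-N3 has made 48% of its change in bond order, and C1-O8 has made 45% of its change in bond order. The two forming and breaking bonds have made 47% of their change in bond order on average, with a synchronicity of 0.98 at the transition state. The blind forecast that the transition state would be central holds: this is a central transition state.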